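Start at the reactant end of the path, where every bond is as drawn, and trust nothing yet but the drawing: `C[C:13]1=[CH:9][CH:4]=[C:3](C(F)(F)F)[CH2:6][CH2:7]1.N#C/[CH:8]=[CH:12]\C#N>>C[c:13]1[cH:9][cH:4][c:3](C(F)(F)F)[cH:6][cH:7]1.N#C[CH2:8][CH2:12]C#N`. The step drawn here, read from left to right, is a transfer of two hydrogens from a dihydroarene to an alkene, drawn as one step. Check it against the atoms. The first reactant, `C[C:13]1=[CH:9][CH:4]=[C:3](C(F)(F)F)[CH2:6][CH2:7]1`, is built on a ring of six carbon atoms. Go round it and the labels run C13, C9, C4, C3, C6, C7. C13 carries the methyl group and C3, opposite it in the ring, the trifluoromethyl group. Double bonds are drawn between C13 and C9 and between C4 and C3. C6 and C7 are neighbours, each with two hydrogens: H6 is one of those on C6, H7 one of those on C7. The second reactant, `N#C/[CH:8]=[CH:12]\C#N`, joins C8 and C12 by a double bond, and each of these two carbons bears one hydrogen and one cyano group.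

Now read across the arrow. The first product, `C[c:13]1[cH:9][cH:4][c:3](C(F)(F)F)[cH:6][cH:7]1`, is a benzene ring that keeps both of its groups, and H6 and H7 are gone from it. The second product, `N#C[CH2:8][CH2:12]C#N`, has the former H6 on C8 and the former H7 on C12. So H6-C8 and H7-C12 form, H6-C6 and C7-H7 break, and C8-C12 drops to a single bond. The drawing fixes which atoms change partners; distances, heights and timing are for the calculation to supply.

Unless something else is named, an energy here is an electronic energy at B3LYP-D3(BJ)/def2-SVP in the gas phase and a barrier is counted from the complex of the two partners. Bond orders are Wiberg bond orders in the IAO basis. How far does H6 stand from C8, and H7 from C12, and what holds H6 to C6? 3% of the way along the stretch of the path in which the bonds change, the electronic energy at B3LYP-D3(BJ)/def2-SVP in the gas phase lies 14.4 kcal/mol above the complex of the two partners; H6-C8 measures 1.95 Å (bond order 0.05), H7-C12 measures 1.99 Å (0.05), H6-C6 measures 1.10 Å (0.88), C7-H7 measures 1.11 Å (0.88).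

Move on to the top of the climb. Where does the transition state lie? The transition state is reached at 49% of the stretch of the path in which the bonds change. Judged by the bond orders, is that early or late? Early or late is judged here by the bond orders: on average the four forming and breaking bonds have come 41% of their way at the transition state (early under 40%, late over 60%), which makes it central; the place on the way, in per cent of the stretch, is a second measure. How high is that point? The calculation gives a barrier of 29.5 kcal/mol at B3LYP-D3(BJ)/def2-SVP in the gas phase, in electronic energy, above the complex of the two partners. Beside it stands a barrier of 37.6 kcal/mol at ωB97M-V/def2-TZVP//B3LYP-D3(BJ)/def2-SVP in the gas phase, in electronic energy, above the complex of the two partners.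

Do H6-C8 and H7-C12 change in turn, or as a pair? Along the path H6-C8 and H7-C12 change together. And H6-C6 and C7-H7, the bonds being given up? Along the path H6-C6 and C7-H7 change together. Is either new bond in front at the transition state? At the transition state, H6-C8 and H7-C12 are about equally far along. Is either of the breaking bonds? H6-C6 and C7-H7 are about equally far along at the transition state. The path has a single stage.

Now turn to C6 and C7: what is left of H6-C6 and C7-H7 once H6-C8 and H7-C12 have grown in? 77% of the way along the stretch of the path in which the bonds change, the electronic energy at B3LYP-D3(BJ)/def2-SVP in the gas phase lies 0.8 kcal/mol above the complex of the two partners; H6-C8 measures 1.11 Å (bond order 0.80), H7-C12 measures 1.11 Å (0.80), H6-C6 measures 1.70 Å (0.10), C7-H7 measures 1.70 Å (0.11). The path goes on beyond the point at 77% of that stretch: the energy there is still 36.2 kcal/mol above the minimum at the product end of the path. The step has a -35.4 kcal/mol reaction energy at B3LYP-D3(BJ)/def2-SVP in the gas phase, in electronic energy, between the minima at the two ends of the path.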